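`C1[C@@H]2C[C@H:5]([C:6]#[N:9])N12`

Which bonds have to be made and broken here? Look for N9-C5 and C6-C5 in the reaction as drawn: `C1[C@@H]2C[C@H:5]([C:6]#[N:9])N12>>C1[C@@H]2C[C@H:5]([N+:9]#[C-:6])N12`. A carbon-nitrogen bond forms and a carbon-carbon bond breaks: this step and the other members of its class, steps that start from one molecule, taken from two public data sets and computed anew, share this pattern of bonds. The class takes in which changing bonds share an atom and leaves out all else in a structure; in size the members go up to 10 non-hydrogen atoms. What is the reactant? It is a bicyclic amine with five ring atoms, and its ring nitrogen is bonded to three carbons. Two of these carbons, a methylene and a methine, close a three-membered ring with that nitrogen. The methine carbon and the nitrogen also belong to a four-membered ring, and you complete that ring with a second methylene and C5. What does C5 carry? It has one hydrogen, its two ring bonds, and the cyano group, attached through C6, with N9 as the terminal atom of the triple bond. Do you find a formal charge anywhere in this molecule? You find none. Now follow the reacting atoms: at C5 the step swaps one neighbour for another, as C6-C5 breaks and N9-C5 forms. What is new in the product? An isocyano group stands on C5: N9 now bears C5 and a formal positive charge, while C6, bonded to N9 alone, bears a formal negative charge. Barriers from the minimum at the reactant end of the path, in electronic energy, in the gas phase, on geometries optimised at B3LYP-D3(BJ)/def2-SVP. This step's barrier reads 61.1 kcal/mol at B3LYP-D3(BJ)/def2-SVP and 56.2 kcal/mol at ωB97M-V/def2-TZVP, a move by -4.9 kcal/mol. The class's own record, 297 steps computed alike: a median move of -1.9 kcal/mol, eight of ten from -5.2 kcal/mol to +5.7 kcal/mol: this step lies inside that span. Here the allowance outweighs the class's median move, -1.9 kcal/mol; for a next step of this class computed alike, add the class's median to its barrier at B3LYP-D3(BJ)/def2-SVP and allow 7.6 kcal/mol either way for the barrier at ωB97M-V/def2-TZVP: it held in eight of ten or more of these steps. Left as it stands, this step's 61.1 kcal/mol at B3LYP-D3(BJ)/def2-SVP lies 4.9 kcal/mol from its barrier at ωB97M-V/def2-TZVP; the sum with the median, 59.2 kcal/mol, is 3.0 kcal/mol off, within the allowance. The 297 steps counted include this step.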